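`C/[N+:4]([O-:3])=[CH:8]/C1CC1.FC(F)(F)[C:5]#[CH:6]`

Two bonds have to be made, C8-C6 and O3-C5, and the drawn reaction breaks none outright: `C/[N+:4]([O-:3])=[CH:8]/C1CC1.FC(F)(F)[C:5]#[CH:6]>>C[N:4]1[O:3][C:5](C(F)(F)F)=[CH:6][C@H:8]1C1CC1`. The step drawn here, read from left to right, is a 1,3-dipolar cycloaddition of a nitrone to an alkyne.

The left-hand molecule is the nitrone. Its centre is N4, which carries a positive formal charge, a methyl group, a double bond to C8 and a single bond to O3. O3 is bonded to nothing else and carries the negative formal charge. C8 bears one hydrogen and a cyclopropyl group, a three-membered carbon ring that stands outside the labelled atoms and takes part in no bond change as drawn. The partner is the alkyne, a chain of three carbons: C5 and C6 are joined by a triple bond, C5 bears the trifluoromethyl group, and C6 is the terminal carbon with its one hydrogen.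

The two ends of the nitrone's three-atom unit, O3 and C8, are the atoms that take up the new bonds. O3 bonds to C5, the carbon with the trifluoromethyl group, and C8 bonds to C6, the carbon with the hydrogen. C8-C6 forms as a new carbon-carbon bond, and O3-C5 forms as a new carbon-oxygen bond. In the same step C8-N4 drops to a single bond and C6-C5 drops to a double bond.

The product has a new ring of N4, O3, C5, C6 and C8, and the formal charges of the nitrone are gone from it. C8 now bears four different groups and is drawn with one defined configuration.

Both barriers count from the separated molecules, at B3LYP-D3(BJ)/def2-SVP, with geometries and harmonic frequencies of that level, as ideal gases at 298.15 K and 1 atm each; in this class two molecules meet at the saddle point. From electronic to Gibbs free energy a barrier adds three changes: zero-point energy, thermal enthalpy, and entropy times minus the temperature. In electronic energy 4.2 kcal/mol, in free energy 17.6 kcal/mol: this reaction's correction comes to +13.4 kcal/mol. By itself the entropy term is +12.9 kcal/mol: two molecules that moved freely are one unit at the saddle point, and that motion is now vibration. 201 reactions counted for the class: a median correction of +13.1 kcal/mol, four in five between +12.0 kcal/mol and +14.2 kcal/mol; here it lies inside that range. Adding 13.1 kcal/mol to the electronic barrier of each of these reactions gave the one in free energy to within 1.1 kcal/mol in at least four cases in five: the margin to keep. Here: 17.3 kcal/mol by the sum, 17.6 kcal/mol by the calculation: 0.3 kcal/mol apart, inside the margin.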